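Bonds to make in `Cl[C:4]#[N+:3][O-:5].N#CC/[N:1]=[CH:2]/c1ccccc1>>N#CC[N:1]1[C:4](Cl)=[N:3][O:5][C@H:2]1c1ccccc1`: C4-N1 and O5-C2. The step drawn here, read from left to right, is a 1,3-dipolar cycloaddition of a nitrile oxide to an imine.

Notes on the left side. The nitrile oxide is a small molecule: a chlorine on C4, C4 triple-bonded to N3, and N3 bonded to O5. Its formal charges are a plus on N3 and a minus on O5. C4 has no other substituent. The imine partner has its double bond between N1 and C2. C2 carries a phenyl ring and one hydrogen. N1 carries a methylene group, and that methylene carries a cyano group.

The right side is one neutral molecule built around a five-membered ring, which reads N1, C4, N3, O5, C2. No bond breaks outright, and no atom leaves its partner. What disappears is multiple bonding: N1-C2 drops to a single bond, and C4-N3, a triple bond in the nitrile oxide, is a double bond in the product. The formal charges of the nitrile oxide are gone as well.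

Substitution in the product: C4 bears the chlorine, with a double bond to N3 and a single bond to N1. N1 has three single bonds, to C4, to C2 and to the methylene of the side chain. C2 bears N1, O5, the phenyl ring and its hydrogen, and is drawn as a stereocentre with one defined configuration.

By reaction energy is meant the difference between the separate, relaxed molecules of the two sides; both levels are run on one set of geometries, from B3LYP-D3(BJ)/def2-SVP; the comparison is of electronic energies in the gas phase. This step's reaction energy is -47.0 kcal/mol at M06-2X/def2-TZVP and -50.7 kcal/mol at ωB97M-V/def2-TZVP; that is a shift of -3.7 kcal/mol. Among the 74 steps counted for this class, shifts run from -3.5 kcal/mol to -1.8 kcal/mol in eight cases of ten, with a median of -2.8 kcal/mol; this step is among those counted and lies under that span. For a further step in this class, the estimate of the reaction energy at ωB97M-V/def2-TZVP is the value at M06-2X/def2-TZVP less 2.8 kcal/mol, give or take 1.0 kcal/mol, that span's farthest reach from its median; it is the shift's spread that the margin measures: how near either level comes to the true value is another matter. On this step: -47.0 kcal/mol less 2.8 kcal/mol gives -49.8 kcal/mol; the value computed at ωB97M-V/def2-TZVP is -50.7 kcal/mol; the difference, 0.9 kcal/mol, is inside the margin; since the margin is the span's longer side, a step beyond the end nearer the median can still lie inside it.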